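In `O=[C:1]=[CH:6]Cl.CC(C)[CH:9]=[O:8]>>CC(C)[C@H:9]1[C@@H:6](Cl)[C:1](=O)[O:8]1`, what does it take to form C6-C9 and C1-O8, and how high is the barrier of this step?

The step drawn here, read from left to right, is a [2+2] cycloaddition of a ketene with a carbonyl compound to a beta-lactone. C6-C9 and C1-O8 are the two bonds that have to be made. Nothing breaks as drawn: C6-C1 drops to a single bond, and C9-O8 drops to a single bond.

Take the partners one at a time. The ketene is chloroketene, `O=[C:1]=[CH:6]Cl`. C1 is its central carbon, which stands between the ketene oxygen and C6, with a double bond to each and no further group. C6 is its end carbon and bears one chlorine and one hydrogen. The carbonyl compound is isobutyraldehyde, `CC(C)[CH:9]=[O:8]`. C9 is its carbonyl carbon and bears one hydrogen and an isopropyl group. O8 is its carbonyl oxygen, and C9 is the one atom attached to it.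

The new bonds pair the atoms crosswise: the end carbon C6 of the ketene joins the carbonyl carbon C9, and the central carbon C1 joins the carbonyl oxygen O8. The ketene oxygen on C1 takes part in neither new bond.

The product `CC(C)[C@H:9]1[C@@H:6](Cl)[C:1](=O)[O:8]1` holds a new four-membered ring, made up of C1, C6, C9 and O8 in that order around it. C1 now bears the ring oxygen O8 and its carbonyl oxygen outside the ring, C6 bears the chlorine and a hydrogen, and C9 bears the isopropyl group and a hydrogen. C6 and C9 are stereocentres, each with a defined configuration as drawn.

The geometries come from B3LYP-D3(BJ)/def2-SVP; the barriers, electronic energies in the gas phase, count from the separated molecules. Between B3LYP/def2-SVP and B3LYP-D3(BJ)/def2-SVP this step's barrier moves by -5.9 kcal/mol: from 19.2 kcal/mol to 13.3 kcal/mol. In its class, 357 steps computed alike, the same change comes to -5.8 kcal/mol in the median and to between -7.6 kcal/mol and -4.4 kcal/mol in eight of ten: this step lies inside that span. For a next step of this class computed alike: add the class's median to the barrier at B3LYP/def2-SVP and allow for 1.8 kcal/mol: so near the sum came to the barrier at B3LYP-D3(BJ)/def2-SVP in eight of ten or more of these steps. On this step itself 19.2 kcal/mol with the median added gives 13.4 kcal/mol, 0.1 kcal/mol from the 13.3 kcal/mol at B3LYP-D3(BJ)/def2-SVP: within that allowance.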